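Notes to self on the nitrile oxide plus nitroalkene ring closure. What the forecaster could see: the two drawn reactants, the drawn product, the list of bonds that change, and the level and medium asked for. What it could not see: any energy, any length, any bond order from the calculation.

The structures themselves. The reaction is `C[C:4]#[N+:5][O-:8].O=[N+]([O-])/[CH:6]=[CH:3]/C(F)(F)F>>C[C:4]1=[N:5][O:8][C@H:6]([N+](=O)[O-])[C@H:3]1C(F)(F)F`. To fix names, partner A is `C[C:4]#[N+:5][O-:8]`, which bears C4, N5 and O8, and partner B is `O=[N+]([O-])/[CH:6]=[CH:3]/C(F)(F)F`, which bears C3 and C6. In partner A the methyl group sits on C4, and C4, N5 and O8 run in a row, with a formal plus on N5 and a formal minus on O8. In partner B the nitro group sits on C6 and the trifluoromethyl group on C3, on opposite sides of the double bond. Two bonds form: C4-C3 forms, and O8-C6 forms. The product is a ring of five atoms, made of C4, N5, O8, C6 and C3. In the drawing C3-C6 drops to a single bond and C4-N5 drops from a triple to a double bond.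

Now the forecast, kept short. The forecaster reasoned that the nitro group and the trifluoromethyl group both pull electron density out of the alkene. It reasoned that partner B would therefore act as the electrophile and that partner A would act as the nucleophile through C4, probably a mistaken choice of atom, since the nucleophilic end of a nitrile oxide is the oxygen. The forecaster judged that C3 should be the most depleted carbon, since it is the one remote from the nitro group. It expected C4 to be already fairly close to C3 at the transition state. It expected O8 to stand further off from C6, since the forecaster thought that carbon less electrophilic and mistook the oxygen end for the weaker nucleophile, when it is the stronger of the two ends. For the barrier, the forecaster argued that a strongly activated alkene and a small dipole should pair well, so it expected a low value for this type of ring closure. It also expected a strongly exothermic reaction, so the transition state should come early, with both new bonds still long.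

On to the calculated saddle point, geometry before energy. The reacting atoms form a ring of five atoms there, the path runs in one stage, and the optimised structure carries a single imaginary frequency of 394i cm-1. The carbon-carbon contact comes out as C4-C3 measuring 2.18 Å at the transition state. On that length, the forecast of 2.15 Å for C4-C3 is 0.03 Å shorter than the calculated value and counts as a hit. For reference, the finished ring has C4-C3 measuring 1.52 Å at the product end of the path. The carbon-oxygen contact is O8-C6 measuring 2.23 Å at the transition state. The forecast of 2.45 Å for O8-C6 is 0.22 Å longer than the calculated value. At the far end the computed structure has O8-C6 measuring 1.41 Å at the product end of the path.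

Next question: how far have the bonds come at the saddle point? A convention is needed here: the charges are IAO charges and the bond orders are of Wiberg's kind, in the IAO basis, at B3LYP-D3(BJ)/def2-SVP. For the two new bonds, C4-C3 stands at 32% of its change in bond order at the transition state, and O8-C6 stands at 23% of its change in bond order. Pooling them, on average the two forming bonds stand at 28% of their change in bond order. Among the old bonds the analysis has C3-C6 with a bond order of 1.55 and C4-N5 with a bond order of 2.11. As to where the saddle point sits on the path, the blind forecast that the transition state would be early holds: the transition state is early.

Charge flow and orbitals, for my own reference. In the calculation partner A has given up 0.12 e of charge at the transition state, and partner B has taken up 0.12 e of charge at the transition state. For the frontier gaps, the gap from the HOMO of partner A to the LUMO of partner B at B3LYP-D3(BJ)/def2-SVP, 3.5 eV, is smaller than the gap from the HOMO of partner B to the LUMO of partner A at B3LYP-D3(BJ)/def2-SVP, 9.4 eV.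

Finally the energies. Convention: what follows is electronic energy at PBE0-D3(BJ)/def2-TZVP on geometries from B3LYP-D3(BJ)/def2-SVP in the gas phase wherever nothing else is named, with each barrier counted from the separated molecules. The overall change is a -48.2 kcal/mol reaction energy in electronic energy between the separate, relaxed molecules of the two sides at PBE0-D3(BJ)/def2-TZVP//B3LYP-D3(BJ)/def2-SVP in the gas phase. At the geometry level the climb can be split into parts: the 17.4 kcal/mol of electronic energy to distort partner A, the 7.4 kcal/mol of electronic energy to distort partner B and the electronic interaction energy of -21.6 kcal/mol between them add up to the barrier of 3.2 kcal/mol in electronic energy above the separated molecules at B3LYP-D3(BJ)/def2-SVP in the gas phase. The number to keep is a barrier in electronic energy above the separated molecules at PBE0-D3(BJ)/def2-TZVP//B3LYP-D3(BJ)/def2-SVP in the gas phase that comes to 6.5 kcal/mol. Set against that value, the blind forecast of 10.5 kcal/mol for the barrier in electronic energy above the separated molecules at PBE0-D3(BJ)/def2-TZVP//B3LYP-D3(BJ)/def2-SVP in the gas phase lies 4.0 kcal/mol over the calculated value.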